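What barrier does this step have in two kinds of calculation, and what do I allow for on a next step of its kind?

Take the reaction as drawn, `CC(C)(C)O[C:1]1=[C:9](Cl)[CH2:3][N:2]=[N:8][CH2:6]1>>CC(C)(C)O[C:1]([C:9](Cl)=[CH2:3])=[CH2:6].[N:2]#[N:8]`, and begin with what sits at the reacting atoms. C1 carries a tert-butoxy group through its oxygen, C9 next to it carries a chlorine, and these two carbons share the only carbon-carbon double bond of the ring. C3 and C6 are methylene carbons, each with two hydrogens and no other substituent. C3 stands between C9 and N2, and C6 stands between C1 and N8. N2 and N8 are joined by a double bond and bear no substituent. Counting round the ring gives six atoms: C1, C9, C3, N2, N8 and C6.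

As drawn, from left to right, this step is a retro-Diels-Alder loss of dinitrogen from a 3,6-dihydropyridazine to a diene.

Now read off the changes. Two bonds break, and each ties a methylene carbon to a nitrogen: C3-N2 on one side of the ring and C6-N8 on the other. These two breaks release N2 and N8 as one unit. N8-N2 rises to a triple bond, and that unit is dinitrogen, `N#N`. The four carbons C3, C9, C1 and C6 stay linked as a chain. C3-C9 rises to a double bond, C1-C6 rises to a double bond, and C9-C1 drops to a single bond. The bonds to the chlorine and to the ether oxygen stay as drawn, and no hydrogen changes its carbon. What is new in the open-chain product `[CH2:3]=[C:9](Cl)[C:1](=[CH2:6])OC(C)(C)C` is its pair of carbon-carbon double bonds, with C3 and C6 now methylene ends.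

Barriers from the reactant at its lowest located minimum, in electronic energy, in the gas phase, on geometries optimised at B3LYP-D3(BJ)/def2-SVP. From M06-2X/def2-TZVP to ωB97M-V/def2-TZVP this step's barrier goes from 12.3 kcal/mol to 13.2 kcal/mol: by +0.9 kcal/mol. The 326 steps of its class computed alike show +1.1 kcal/mol in the median for that change, eight of ten between +0.9 kcal/mol and +1.5 kcal/mol: this step lies at the lower edge of that span. Add the class's median to a barrier at M06-2X/def2-TZVP: in eight of ten or more of these steps the sum lay within 0.4 kcal/mol of the barrier at ωB97M-V/def2-TZVP; on a next step of the class allow for as much. Tried on this step: 13.4 kcal/mol expected, 13.2 kcal/mol found at ωB97M-V/def2-TZVP: off by 0.2 kcal/mol, inside the allowance.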